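`C[Si](C)(C)[N:1]=[N+:5]=[N-:3].Clc1ccc([C:9]#[CH:6])cc1`

Student: What changes in this ring when the two molecules meet, and how high is the barrier?

Tutor: The new ring holds five atoms: N1, N5, N3, C6 and C9. Let us read them off the drawn step, `C[Si](C)(C)[N:1]=[N+:5]=[N-:3].Clc1ccc([C:9]#[CH:6])cc1>>C[Si](C)(C)[n:1]1[n:5][n:3][cH:6][c:9]1-c1ccc(Cl)cc1`.

As drawn, from left to right, this step is a 1,3-dipolar cycloaddition of an azide to an alkyne.

Partner A is `C[Si](C)(C)[N:1]=[N+:5]=[N-:3]`, which bears N1, N3 and N5, and partner B is `[CH:6]#[C:9]c1ccc(Cl)cc1`, which bears C6 and C9. In partner A the three nitrogens form a chain, and N1 carries the trimethylsilyl group. In partner B, C9 and C6 are the two ends of a triple bond; C9 carries the chlorophenyl ring, and C6 carries a hydrogen. Two bonds form, N1-C9 and N3-C6, and they close the ring. That leaves several questions open. How long are the two new bonds at the saddle point? How far has each one come? What does it cost to bring the partners into that shape, and where does the step end?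

Start with the lengths. The optimised structure has N1-C9 at 2.22 Å and N3-C6 at 2.06 Å at the transition state. For comparison, the finished ring has N1-C9 at 1.37 Å at the product end of the path and N3-C6 at 1.36 Å.

How far has each bond come? For this question, the bond orders are of Wiberg's kind, in the IAO basis and the charges are IAO charges, at B3LYP-D3(BJ)/def2-SVP. In the calculation, N1-C9 has made 21% of its change in bond order at the transition state, and N3-C6 has made 27% of its change in bond order. Taking the pair, on average the two forming bonds stand at 24% of their change in bond order.

And the three bonds already present between ring atoms? The same structure has an N1-N5 bond order of 1.52, an N5-N3 bond order of 2.06 and a C9-C6 bond order of 2.47.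

Where does this point lie between the two ends? This is an early transition state. As for the course of the path, along the path the bonds change in one stage.

Now we can turn to the energies. From here on, energies are given in electronic energy at PBE0-D3(BJ)/def2-SVP//B3LYP-D3(BJ)/def2-SVP in the gas phase and a barrier is counted from the separated molecules, unless something else is named. The calculation arrives at a barrier of 14.7 kcal/mol at PBE0-D3(BJ)/def2-SVP//B3LYP-D3(BJ)/def2-SVP in the gas phase, in electronic energy, above the separated molecules.

What does bending each partner into shape cost, and what comes back from their contact? The 21.8 kcal/mol of electronic energy to distort partner A, the 9.3 kcal/mol of electronic energy to distort partner B and the electronic interaction energy of -16.3 kcal/mol between them add up to the barrier of 14.8 kcal/mol in electronic energy above the separated molecules at B3LYP-D3(BJ)/def2-SVP in the gas phase.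

Where does the step end? The computed step closes with a -74.4 kcal/mol reaction energy at PBE0-D3(BJ)/def2-SVP//B3LYP-D3(BJ)/def2-SVP in the gas phase, in electronic energy, between the separate, relaxed molecules of the two sides. With the geometries unchanged, a better level, ωB97M-V/def2-TZVP, gives this step a barrier of 20.8 kcal/mol and a reaction energy of -66.1 kcal/mol.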